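`O=[C:8]=[CH:7]Cl.C[C:3]1=[CH:6]C1`

A chlorine and a hydrogen sit on C7, next to C8, which carries the oxygen; a methyl group sits on C3, and a hydrogen on C6. The step as drawn is `O=[C:8]=[CH:7]Cl.C[C:3]1=[CH:6]C1>>C[C@:3]12C[C@H:6]1[C@H:7](Cl)[C:8]2=O`. The step drawn here, read from left to right, is a [2+2] cycloaddition of a ketene with an alkene to a cyclobutanone. On the left stand chloroketene, a chain of C7, C8 and oxygen joined by two double bonds, and methylcyclopropene, a three-membered ring of C3, C6 and a methylene carbon with a double bond between C3 and C6. On the right stands one molecule, a bicyclic ketone. C7-C6 forms as a new bond, and C8-C3 forms as a new bond. C7-C8 drops to a single bond, and C3-C6 drops to a single bond. A four-membered ring of C3, C6, C7 and C8 shares C3-C6 with the three-membered ring. In the product, C3 is bonded to four carbons: the methyl carbon, the methylene carbon, C6 and C8. The product is drawn as one stereoisomer, with the configuration marked at C3, C6 and C7. By reaction energy is meant the difference between the separate, relaxed molecules of the two sides; the geometries come from B3LYP-D3(BJ)/def2-SVP and stay the same at both levels; electronic energies in the gas phase are used throughout. For this step the calculation gives a reaction energy of -58.4 kcal/mol at B3LYP-D3(BJ)/def2-SVP and of -52.8 kcal/mol at B3LYP-D3(BJ)/def2-TZVP; the shift is +5.6 kcal/mol. Within the class, over 85 counted steps, the shift has a median of +6.3 kcal/mol, eight of ten from +5.6 kcal/mol to +7.1 kcal/mol; among those counted, this step lies at the lower end of that span. Given a further step of the class, the estimate of the reaction energy at B3LYP-D3(BJ)/def2-TZVP is the value at B3LYP-D3(BJ)/def2-SVP plus 6.3 kcal/mol, allowing 0.8 kcal/mol, as far as that span reaches from the median; the margin is on the shift between the two levels alone, not on how accurate either level is. Worked on this step, -58.4 kcal/mol plus 6.3 kcal/mol makes -52.1 kcal/mol; at B3LYP-D3(BJ)/def2-TZVP the calculation gives -52.8 kcal/mol, a gap of 0.7 kcal/mol, inside the margin.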